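A: On `C/[CH:3]=[CH:1]/[CH2:2][O:8]/[CH:7]=[CH:9]/c1ccccn1` two groups sit on the reacting chain. C3 bears a methyl group, and C9 bears a pyridyl ring, joined through the ring carbon next to the nitrogen. The ether oxygen O8 stands between C2 and C7.

B: And the chain itself?

A: It runs C3, C1, C2, O8, C7, C9. C3 and C1 share a double bond at one end, and C7 and C9 share a double bond at the other. The two ends of the chain are the carbons that carry the groups.

B: Which bonds have to change to reach the aldehyde?

A: C9-C3 forms and O8-C2 breaks. C7-O8 rises to a double bond, which gives the aldehyde group, and C2-C1 rises to a double bond, which gives a vinyl group. C9-C7 drops to a single bond, and C1-C3 drops to a single bond. In the product C9 carries the pyridyl ring and the aldehyde carbon C7, and C3 carries the methyl group and the vinyl group.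

B: Both paths make and break those same bonds. Where is the fork?

A: It lies in the name of the shape. The reacting atoms form a ring of six atoms, a boat on one path and a chair on the other. The boat path ends at `[CH2:2]=[CH:1][C@H:3](C)[C@@H:9]([CH:7]=[O:8])c1ccccn1`, and the chair path ends at `[CH2:2]=[CH:1][C@H:3](C)[C@H:9]([CH:7]=[O:8])c1ccccn1`. The two products are drawn alike at C3 and differ in their configuration at C9.

B: From the structures alone, the forecaster expected that the chair would have the lower barrier. The forecaster reasoned that a chair would keep the partly formed and partly broken bonds staggered. The forecaster thought that a chair would also spare the ring atoms the eclipsing that a boat entails. The forecaster argued that a chair would avoid bringing the groups on C3 and C9 into close contact. The forecaster judged that neither the methyl group nor the planar pyridyl ring would be large enough to upset a chair. The forecaster expected that the pyridyl ring would conjugate with C9 equally in both shapes. The gap should be somewhat smaller than in a hydrocarbon case because that ring would flatten the difference.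

A: The level is ωB97M-V/def2-TZVP//B3LYP-D3(BJ)/def2-SVP in the gas phase and the energies are given in electronic energy, unless something else is named; a barrier is counted from the reactant at its lowest located minimum. Taking the two barriers side by side, the blind forecast that the chair path would have the lower barrier holds: the barrier in electronic energy above the reactant at its lowest located minimum at ωB97M-V/def2-TZVP//B3LYP-D3(BJ)/def2-SVP in the gas phase on the chair path, 31.2 kcal/mol, is lower than that on the boat path, 35.2 kcal/mol. The blind forecast of 3.5 kcal/mol for the gap by which the chair path would lie below the other, both barriers taken in electronic energy above the reactant at its lowest located minimum at ωB97M-V/def2-TZVP//B3LYP-D3(BJ)/def2-SVP in the gas phase, came out 0.5 kcal/mol too small, which counts as a hit.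

B: How do the two paths stand, then?

A: The chair path is favoured over the boat path, of the paths computed, and the barrier in electronic energy above the reactant at its lowest located minimum at ωB97M-V/def2-TZVP//B3LYP-D3(BJ)/def2-SVP in the gas phase of the boat path lies 4.0 kcal/mol above that of the chair path.

B: And at the level used for the geometries?

A: The barrier in electronic energy above the reactant at its lowest located minimum at B3LYP-D3(BJ)/def2-SVP in the gas phase on the chair path, 26.0 kcal/mol, is lower than that on the boat path, 28.6 kcal/mol.

B: What do the two saddle points look like?

A: For the measure of progress, bond orders are Wiberg bond orders in the IAO basis and charges are IAO charges, at B3LYP-D3(BJ)/def2-SVP. The transition state is central in both paths. The optimised structures have 2.50 Å for C9-C3 and 2.06 Å for O8-C2 at the boat transition state against 2.43 Å for C9-C3 and 2.01 Å for O8-C2 at the chair transition state. At the boat transition state, O8-C2 is further along than C9-C3, and at the chair transition state, C9-C3 is less advanced than O8-C2.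

B: Do the charges on the ring atoms tell the two apart?

A: The two paths are about the same in the charge on C9, the charge on O8, the charge on C2 and the charge on C3, all at the transition state.

B: And the two products, measured from the starting ether?

A: The reaction energy in electronic energy between the separate, relaxed molecules of the two sides at ωB97M-V/def2-TZVP//B3LYP-D3(BJ)/def2-SVP in the gas phase on the chair path, -12.8 kcal/mol, and that on the boat path, -12.9 kcal/mol, are about the same.

B: Does the C9-C3 distance at the transition state go along with the barrier here?

A: In this pair the lower barrier in electronic energy above the reactant at its lowest located minimum at ωB97M-V/def2-TZVP//B3LYP-D3(BJ)/def2-SVP in the gas phase goes with the shorter C9-C3 distance at the transition state.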